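Visible to the forecaster were the structures of both sides, the bonds that change, the level, the medium and the question asked; hidden from it was every number of the calculation. The reaction as drawn is `O=C(Cc1c([C@@]([O-:10])([NH2+:7]CCC)OCC(F)(F)F)c(ccc1)O)c1ccc(O)cc1.c1[c:6](=[O:3])[nH:4]ccc1>>FC(F)(F)CO[C@@]([OH:10])(c1c(O)cccc1CC(=O)c1ccc(O)cc1)[NH:7]CCC.c1ccc[n:4][c:6]1[OH:3]`. In the substrate, N7 bears H7 and a positive formal charge, and O10 bears a negative formal charge; both atoms stand on one carbon, which also carries the trifluoroethoxy group and an aryl ring. In the pyridone, H4 stands on N4, and O3 is double-bonded to C6. Across the arrow, O10-H4 and H7-O3 form, while N7-H7 and N4-H4 break. The change drawn is a proton relay through 2-pyridone that turns a zwitterionic tetrahedral adduct into the neutral one.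

The forecaster reasoned that the separated charges of the substrate would have nothing around them to stabilise them. It thought that the negative oxygen would be a powerful base and the hydrogen on the positive nitrogen strongly acidic. Neutralising this charge pair should release a great deal of energy despite the cost of the tautomer change in the pyridone. A step so strongly downhill should face a small barrier. The forecaster assumed that the ring closed by the two transferring protons would be roomy enough for near-linear transfers. The forecaster expected an early saddle point from the same energy release. It judged O10 to be the strongest driving partner. It expected H4 to have moved well toward O10 and the ring to be partly anionic. That developing charge should make O3 basic enough to pull H7. N7-H7 should therefore be only moderately stretched, and N4-H4 should be stretched past the centre of its transfer.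

Now the calculation. The neural network potential OrbMol v2 yielded energies and geometries. The scale is gas-phase electronic energy, from the starting minimum, unless said otherwise; at the reactant end the molecules form one complex. The height of the step comes out as a 5.2 kcal/mol barrier. The blind guess of 2.5 kcal/mol for the barrier came out 2.7 kcal/mol too low. The step also has a -1.2 kcal/mol reaction energy, between the path's two minima, the products lying together as one complex. At this level, and between these minima, the step releases less energy than the forecaster expected. A single initial conformer lies behind the barrier.

The Wiberg bond orders are those of GFN2-xTB. Around H7, the reactant shows N7-H7 at 1.04 Å at the path's start, and the saddle point shows N7-H7 of length 1.12 Å in the transition state. The guess of 1.15 Å for N7-H7 lay 0.03 Å too long. The saddle point gives this bond a bond order of 0.65 for N7-H7. The contact of H7 with the pyridone appears there with H7-O3 of length 1.44 Å at the transition state and a bond order of 0.23 for H7-O3. The product has an H7-O3 separation of 1.00 Å at the end of the path. The carbon-oxygen bond of the pyridone shows a bond order of 1.38 for O3-C6 in the transition state. For the second proton, H4, the saddle point has O10-H4 measuring 1.12 Å at the transition state and a bond order of 0.55 for O10-H4. The product shows O10-H4 measuring 1.00 Å at the path's product end. O10-H4 at the saddle, 1.12 Å, is shorter than H7-O3, 1.44 Å. The bond that H4 gives up carries a bond order of 0.31 for N4-H4 in the transition state. The reactant has N4-H4 of length 1.05 Å in the path's first minimum, and the saddle point has N4-H4 at 1.39 Å at the transition state. The guess of 1.30 Å for N4-H4 proved 0.09 Å too short. The potential aims to copy ωB97M-V/def2-TZVPD. The energy of the saddle point was lowered by three tenths of a kcal/mol, to match DFT on similar steps.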